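In `CC(C)Cc1cc[c:9](-[c:1]2[n:3][o:6][c:7](=O)[o:4]2)cn1>>CC(C)Cc1cc[c:9]([N:3]=[C:1]=[O:4])cn1.O=[C:7]=[O:6]`, the bond C9-N3 has to form, and the bonds C9-C1, N3-O6 and C7-O4 have to break. The reactant consists of a six-membered pyridine ring joined through a single carbon-carbon bond to a five-membered dioxazolone ring. C9 is the pyridine carbon that carries the dioxazolone ring, and each of its two ring neighbours bears a hydrogen atom. One of these neighbours is bonded to the ring nitrogen. An isobutyl group sits on the ring carbon opposite C9, and that carbon is itself bonded to the ring nitrogen. The dioxazolone ring runs from C1 through N3, O6, C7 and O4 back to C1. C1 is the ring atom bonded to C9, and it carries a double bond to N3 and a single bond to O4. C7 is a carbonyl carbon whose doubly bonded oxygen stands outside the ring. N3 and the two ring oxygens bear no substituent. In the isocyanate product, C9 bears N3, and C1-O4 rises to a double bond. The second product is carbon dioxide, built from C7 with its carbonyl oxygen and O6, where O6-C7 rises to a double bond.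

This reaction's class has a card (a summary in numbers, counted over reactions of one class), which rests on 50 reactions of our own computing; each is, as drawn, a loss of carbon dioxide from a dioxazolone to an isocyanate (the Lossen type); these reactions all start from a 1,4,2-dioxazol-5-one whose position 3 bears a pyridin-3-yl ring with a group at its own position 6. Energies are electronic energies at ωB97M-V/def2-TZVP//B3LYP-D3(BJ)/def2-SVP in the gas phase; a barrier counts from the minimum at the reactant end of the path. With 44.5 kcal/mol as their median, eight of ten of the card's barriers fall between 44.1 kcal/mol and 45.0 kcal/mol. With each member left out in turn, the median of the others misses its barrier by 0.3 kcal/mol on the mean and comes within two kcal/mol for 100% of them. Left out in its turn, this reaction is given 44.5 kcal/mol. 44.3 kcal/mol is the barrier from this reaction's own calculation. This reaction's barrier falls inside the span of eight of ten of the card's barriers. The estimate came out 0.2 kcal/mol too high, a miss smaller than the card's mean error of 0.3 kcal/mol. At the saddle point, C9-N3: between 2.13 Å and 2.16 Å in eight of ten of the card's reactions, 2.15 Å by the card's estimate, 2.14 Å in the calculation; C9-C1: between 1.52 Å and 1.53 Å in eight of ten of the card's reactions, 1.52 Å by the card's estimate, 1.52 Å in the calculation; N3-O6: between 1.91 Å and 1.95 Å in eight of ten of the card's reactions, 1.93 Å by the card's estimate, 1.93 Å in the calculation; C7-O4: between 2.06 Å and 2.20 Å in eight of ten of the card's reactions, 2.14 Å by the card's estimate, 2.12 Å in the calculation.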